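Three atoms carry this step, and the groups around them can be read off the drawing: `C[SiH:3](C)[C:9](C1OCCO1)=[O:4]>>C[SiH:3](C)[O:4][C:9]C1OCCO1`. On the left stands `C[SiH:3](C)[C:9](=[O:4])C1OCCO1`. Si3 bears two methyl groups and one hydrogen, and its fourth bond goes to C9. C9 is a carbonyl carbon: it is double-bonded to O4 and singly bonded to Si3 and to a carbon of a saturated ring. O4 is terminal, with C9 as its one neighbour. That ring has five members, three carbons and two oxygens. Both ring oxygens are bonded to the carbon through which the ring is attached, so this carbon carries two oxygens and one hydrogen, an acetal carbon, and the remaining two ring carbons are methylene groups. The acetal carbon is the neighbour of C9 on the side away from silicon.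

As drawn, from left to right, this step is a 1,2-shift of silicon from carbon to oxygen in an acylsilane.

On the right stands `C[SiH:3](C)[O:4][C:9]C1OCCO1`. In it Si3 still carries its two methyl groups and its hydrogen, while its fourth bond now goes to O4. O4 thus has two neighbours, Si3 and C9. C9 has two neighbours as well, O4 and the acetal carbon, and it is drawn with no further substituent: it is a carbene carbon, flanked by an oxygen on one side and by the acetal carbon on the other. One bond forms, Si3-O4, and one bond breaks, Si3-C9. In the same step C9-O4 drops to a single bond. The group that moves is the dimethylsilyl group as a whole, silicon with both methyl groups and its hydrogen. The ring passes through the step unchanged as drawn, and neither ring oxygen gains or loses a bond. No atom enters or leaves, so reactant and product are isomers and one molecule rearranges by itself. The drawings fix the two ends of the step and the bonds that differ between them. Where between those ends the saddle point lies, and how far Si3-O4 and Si3-C9 have come there, is a matter for the path traced from it down to both sides.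

Counted from the minimum at the reactant end of the path, the energies are electronic, at B3LYP-D3(BJ)/def2-SVP in the gas phase; how far a bond has come is measured by the share made of its change in Wiberg bond order from end to end of the path. The step has a barrier of 40.7 kcal/mol and a reaction energy of +33.7 kcal/mol. At the saddle point Si3-O4 measures 1.87 Å (bond order 0.41) and Si3-C9 measures 2.06 Å (bond order 0.48). 52%: so far, on the mean, the two forming and breaking bonds have come at the saddle point; over 56 steps of the class, computed alike, the median is 53%, and the middle eight tenths run from 50% to 61%: this step lies inside that span. Up to a reaction energy of +31.7 kcal/mol, their median, these steps make up the less uphill half, with saddle points at a median of 51%; the other half at 57%: in this class the bonds have come less far at the saddle points of the less uphill steps; this step is of the more uphill half. Three classes computed alike, in the order of their median reaction energies, each with that median and with the median of how far the bonds have come at its saddle points: 207 steps of the kind a 1,3-dipolar cycloaddition of a nitrile ylide to an alkyne: -86.8 kcal/mol, 19%; 37 steps of the kind a [2+2] cycloaddition of two ketenes to a cyclobutane-1,3-dione: -27.5 kcal/mol, 39%; this step's own class, 56 steps: +31.7 kcal/mol, 53%. A next step of this step's class has 8 points to allow for around the class's median: eight of ten or more of its steps keep within that; less far the less uphill that next step is. On the same geometries the more reliable ωB97M-V/def2-TZVP gives this step a barrier of 33.2 kcal/mol and a reaction energy of +26.7 kcal/mol. At ωB97M-V/def2-TZVP the median reaction energy for this step's class would be about +25 kcal/mol in place of +31.7 kcal/mol.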